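The forecaster could see the drawn molecules, the product and the list of bonds that change, and it could see no number from the calculation. The reaction as drawn is `C[N:1](C)[CH3:9].N/[CH:3]=[CH:2]\O>>C[N:1](C)[C@@H:3](N)[C@@H:2](O)[CH3:9]`. Partner A is `C[N:1](C)[CH3:9]`, which bears N1 and C9, and partner B is `N/[CH:3]=[CH:2]\O`, which bears C2 and C3.

N1 in partner A carries three methyl groups, and C9 is one of them. Partner B has a carbon-carbon double bond, C2-C3, with a hydroxyl group on C2 and an amino group on C3. Reading across to the product, C9 sits on C2 and N1 sits on C3. So the new bonds are C9-C2 and N1-C3, the C9-N1 bond breaks, and C2-C3 drops to a single bond. The reacting atoms N1, C9, C2 and C3 form a ring of four atoms at the transition state.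

From these structures the forecaster reasoned that a carbon-nitrogen single bond was being added across a double bond through a four-centre arrangement. It reasoned that orbital symmetry would disfavour such a process. The forecaster expected the amino and hydroxyl groups to polarise the double bond and help a little. It judged that a neutral tertiary amine would be a poor methyl donor. The forecaster concluded that these handicaps would outweigh the help from the substituents. It expected that a costly step with a limited driving force would have a central transition state. It guessed a length for C9-N1 and a length for N1-C3 at that point.

Now to the calculation, and first to the cost of the climb. The level is ωB97M-V/def2-TZVP//B3LYP-D3(BJ)/def2-SVP in the gas phase and the energies are given in electronic energy, unless something else is named; a barrier is counted from the separated molecules. Both molecules have to bend to reach the top, and the bending is the place to begin: the electronic distortion energy of partner B at B3LYP-D3(BJ)/def2-SVP in the gas phase, 52.0 kcal/mol, is larger than that of partner A, 49.8 kcal/mol. Set against each other, the bent molecules show an electronic interaction energy of -20.3 kcal/mol between the two distorted partners at the transition state at B3LYP-D3(BJ)/def2-SVP in the gas phase. The 49.8 kcal/mol of electronic energy to distort partner A, the 52.0 kcal/mol of electronic energy to distort partner B and the electronic interaction energy of -20.3 kcal/mol between them add up to the barrier of 81.5 kcal/mol in electronic energy above the separated molecules at B3LYP-D3(BJ)/def2-SVP in the gas phase. The climb to carry forward is an 84.6 kcal/mol barrier in electronic energy above the separated molecules at ωB97M-V/def2-TZVP//B3LYP-D3(BJ)/def2-SVP in the gas phase. The blind forecast of 58.0 kcal/mol for the barrier in electronic energy above the separated molecules at ωB97M-V/def2-TZVP//B3LYP-D3(BJ)/def2-SVP in the gas phase lies 26.6 kcal/mol under the calculated value.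

Now the ring of four atoms, one bond at a time. The bond being broken starts out with a C9-N1 distance of 1.45 Å at the reactant end of the path and then shows a C9-N1 distance of 1.96 Å at the transition state. The forecast of 2.15 Å for C9-N1 is 0.19 Å longer than the calculated value. Turn to the bond that N1 makes to the carbon bearing the amino group. The finished bond has an N1-C3 distance of 1.47 Å at the product end of the path, and the optimised structure has an N1-C3 distance of 1.53 Å at the transition state. The forecast of 2.05 Å for N1-C3 is 0.52 Å longer than the calculated value. The carbon-carbon bond that takes up the methyl group comes next, with a C9-C2 distance of 2.43 Å on the way to a C9-C2 distance of 1.52 Å at the product end of the path.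

The next thing to read is how much bonding each contact carries. For this, the bond orders are of Wiberg's kind, in the IAO basis and the charges are IAO charges, at B3LYP-D3(BJ)/def2-SVP. The transition state has N1-C3 with a bond order of 0.86 at the transition state, C9-N1 with a bond order of 0.49 and C9-C2 with a bond order of 0.40. Between the two alkene carbons there remains C2-C3 with a bond order of 1.01.

Charge moves between the molecules as well: partner A has given up 0.24 e of charge at the transition state, and partner B has taken up 0.24 e of charge at the transition state. At N1 the path runs from -0.23 e on N1 at the reactant end of the path to -0.07 e on N1 at the transition state. At C2 the figures are -0.04 e on C2 at the reactant end of the path and -0.24 e on C2 at the transition state.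

The motion across the top is worth a look too. The transition state has a single imaginary frequency of 578i cm-1. Broken down by bond, C9-N1 makes up 75% of the stretching of the three forming and breaking bonds in the imaginary mode, C9-C2 makes up 19% of the stretching of the three forming and breaking bonds in the imaginary mode and N1-C3 makes up 6% of the stretching of the three forming and breaking bonds in the imaginary mode.

Finally, how far each bond has travelled. N1-C3 stands at 87% of its change in bond order at the transition state, while C9-N1 stands at 52% of its change in bond order and C9-C2 stands at 40% of its change in bond order. N1-C3 is further along than C9-N1 at the transition state, and at the transition state, N1-C3 is further along than C9-C2. The three forming and breaking bonds have made 60% of their change in bond order on average at the transition state, and the step has a synchronicity of 0.77 at the transition state. The blind forecast that the transition state would be central holds: the transition state is central.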